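`C/[N:6]=[C:4](N)\[CH:1]=[C:7](/C)O`

Four reacting atoms make up the ring at the saddle point of this step: C1, C7, C4 and N6. Which molecule holds them, and what does it become? Here is the reaction as drawn: `C/[N:6]=[C:4](N)\[CH:1]=[C:7](/C)O>>C[N:6]1[C:4]2(N)[CH:1]1[C:7]2(C)O`. A carbon-carbon bond forms, a carbon-nitrogen bond forms, a carbon-carbon double bond becomes a single bond and a carbon-nitrogen double bond becomes a single bond: this step and the other members of its class, steps that start from one molecule, taken from a public data set and computed anew, share this pattern of bonds. The class takes in which changing bonds share an atom and leaves out all else in a structure; in size the members go up to 9 non-hydrogen atoms.

What is the reactant, then? It is one open chain, and you can read it from N6 to C7. N6 carries a methyl group and stands double-bonded to C4. C4 carries an amino group and is singly bonded to C1. This end of the chain is an amidine. C1 carries one hydrogen and stands double-bonded to C7, and C7 carries a methyl group and a hydroxyl group. That end is an enol.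

Where do the new bonds go? C4-C7 forms, joining the amidine carbon to the enol carbon. C1-N6 forms, joining the nitrogen to the carbon that carries the hydrogen. In the same step, C7-C1 drops to a single bond and C4-N6 drops to a single bond. The product has two three-membered rings fused at C1 and C4, one closed by N6 and the other by C7. C4 now bears the amino group and three ring bonds, C7 its methyl and hydroxyl groups and two ring bonds, and N6 its methyl group and two ring bonds.

One level throughout, B3LYP-D3(BJ)/def2-SVP, gas phase, geometries and harmonic frequencies included; in this class one molecule passes through the saddle point; each barrier is taken from the minimum at the reactant end of the path. No vibration is ever at rest; what all of them keep at absolute zero is the zero-point energy, and its change enters the barrier. In electronic energy the barrier is 92.6 kcal/mol, with zero-point energy 89.7 kcal/mol: this step's correction comes to -2.9 kcal/mol. Four in five of 77 counted steps of the class show a correction from -2.8 kcal/mol to -0.5 kcal/mol, median -1.9 kcal/mol; this step's correction lies under that range. With only the electronic barrier of a further step in hand: take off 1.9 kcal/mol, keep 1.4 kcal/mol as margin; at least four of five counted steps lay inside. Applied here the rule yields 90.7 kcal/mol, the calculation 89.7 kcal/mol; that leaves 1.0 kcal/mol, which is inside the margin; the margin is the greater distance from the median to an end of the range, so a step past the end nearer the median may still fall inside it.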